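On seeing `[N-:1]=[N+:3]=[O:6].COC(OC)/[CH:7]=[CH:5]/C>>COC(OC)[C@@H:7]1[O:6][N:3]=[N:1][C@H:5]1C`, the forecaster thought of a very reluctant dipole. The step drawn here, read from left to right, is a 1,3-dipolar cycloaddition of nitrous oxide to an alkene. Partner A is `[N-:1]=[N+:3]=[O:6]`, which bears N1, N3 and O6, and partner B is `C/[CH:5]=[CH:7]/C(OC)OC`, which bears C5 and C7.

The drawing comes first. N1 carries the formal negative charge, N3 carries the formal positive charge, and O6 is the other terminal atom of partner A. In partner B, C5 bears the methyl group and C7 bears the carbon with the two methoxy groups. N1 ends up joined to C5 and O6 ends up joined to C7, so N1, N3, O6, C7 and C5 make a five-membered ring. Two bonds form, O6-C7 and N1-C5. C7-C5 drops to a single bond, and O6-N3 drops to a single bond.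

Then the reasoning toward a barrier. The forecaster reasoned that partner A holds its pi system strongly. It reasoned that partner A should show little nucleophilic or electrophilic character at either end. It expected a large part of the stabilization of partner A to be surrendered on bending toward the ring. The forecaster judged partner B only weakly activated, with the methyl group as a mild donor and the acetal carbon as modestly withdrawing. From that pairing the forecaster expected a poor frontier orbital match. It also expected an entropic penalty for bringing two molecules into one ordered ring. The forecaster concluded that all of this should show in the barrier.

Next the lengths. The forecaster pictured N1 as the softer and more polarizable end of the dipole, and it expected N1 to lead the bonding. N1-C5 should then be the shorter forming bond. The forecaster reasoned that O6 should lag as the harder and more electronegative end, which would leave O6-C7 noticeably longer.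

Last the look of the saddle point. The forecaster argued that the dipole should already be bent and the alkene pyramidalized before the saddle point. It concluded that the transition state should sit neither very early nor fully product-like, and that it should be central.

Now the calculation. The level is ωB97M-V/def2-TZVP//B3LYP-D3(BJ)/def2-SVP in the gas phase, the energies are given in free energy (low modes after Grimme, 1 M) and a barrier is counted from the separated molecules, unless something else is named. In the calculation, the path runs in one stage.

Start with the oxygen end of the new ring. The optimised saddle point has an O6-C7 distance of 2.08 Å at the transition state. The forecast of 2.30 Å for O6-C7 came out 0.22 Å too long. At the nitrogen end, the same structure has an N1-C5 distance of 2.00 Å. The forecast of 2.05 Å for N1-C5 came out 0.05 Å too long, which counts as a hit. Once the ring is closed, the two bonds come to an O6-C7 distance of 1.44 Å at the product end of the path and an N1-C5 distance of 1.48 Å.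

Bond orders give a second view of the same structure. Bond orders are Wiberg bond orders in the IAO basis and charges are IAO charges, at B3LYP-D3(BJ)/def2-SVP. Across the forming ring the saddle point has O6-C7 with a bond order of 0.33 at the transition state and N1-C5 with a bond order of 0.44. Inside the two partners it keeps O6-N3 with a bond order of 1.38, C7-C5 with a bond order of 1.46 and N1-N3 with a bond order of 2.09. O6-C7 has covered 35% of the way to its product bond order, and N1-C5 has covered 45% of the way to its product bond order. On average the two forming bonds stand at 40% of their change in bond order. Where on the path does that put the saddle point? The blind forecast that the transition state would be central holds: the saddle point is central.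

The motion across the saddle point is next. The structure carries a single imaginary frequency of 448i cm-1. Of the stretching of the two forming bonds in the imaginary mode, O6-C7 makes up 44%. Of the stretching of the two forming bonds in the imaginary mode, N1-C5 makes up 56%.

For the frontier orbitals, the calculation places the HOMO of partner A at -9.4 eV at B3LYP-D3(BJ)/def2-SVP and the LUMO of partner A at -0.5 eV at B3LYP-D3(BJ)/def2-SVP. Partner B offers the HOMO of partner B at -6.9 eV at B3LYP-D3(BJ)/def2-SVP and the LUMO of partner B at 0.3 eV at B3LYP-D3(BJ)/def2-SVP. The gap from the HOMO of partner B to the LUMO of partner A at B3LYP-D3(BJ)/def2-SVP, 6.4 eV, is smaller than the gap from the HOMO of partner A to the LUMO of partner B at B3LYP-D3(BJ)/def2-SVP, 9.7 eV.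

Charge comes after the orbitals. Partner B has given up 0.16 e of charge at the transition state, and partner A has taken up 0.16 e of charge at the transition state. On the carbon side, C7 carries -0.18 e on C7 at the reactant end of the path and then -0.09 e on C7 at the transition state. C5 carries -0.11 e on C5 at the reactant end of the path and then -0.10 e on C5 at the transition state.

Now what the saddle-point geometry costs each partner. The calculation assigns an electronic distortion energy of partner A of 35.0 kcal/mol at B3LYP-D3(BJ)/def2-SVP in the gas phase. Beside it stands an electronic distortion energy of partner B of 10.0 kcal/mol at B3LYP-D3(BJ)/def2-SVP in the gas phase. Against those two stands an electronic interaction energy of -21.8 kcal/mol between the two distorted partners at the transition state at B3LYP-D3(BJ)/def2-SVP in the gas phase.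

The medium gets a quick check. The barrier, counted from the separated molecules, falls by 1.1 kcal/mol on the way from the gas phase into the SMD (solvation model based on density) continuum model of acetonitrile, at B3LYP-D3(BJ)/def2-SVP, in electronic energy. The barrier, counted from the separated molecules, moves by 0.5 kcal/mol on the way from the gas phase into the SMD (solvation model based on density) continuum model of toluene, at B3LYP-D3(BJ)/def2-SVP, in electronic energy: the two values count as about the same.

The step as a whole comes with a reaction energy that comes to -1.8 kcal/mol between the separate, relaxed molecules of the two sides, in free energy (low modes after Grimme, 1 M) at ωB97M-V/def2-TZVP//B3LYP-D3(BJ)/def2-SVP in the gas phase.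

In electronic energy, the calculation has a barrier that comes to 23.1 kcal/mol above the separated molecules, in electronic energy at B3LYP-D3(BJ)/def2-SVP in the gas phase.

That leaves the height of the climb. The barrier in free energy (low modes after Grimme, 1 M) above the separated molecules in the gas phase, always with the saddle point and the minima on both sides as optimised at B3LYP-D3(BJ)/def2-SVP, comes to 33.8 kcal/mol at B3LYP-D3(BJ)/def2-SVP, 31.5 kcal/mol at B3LYP-D3(BJ)/6-31G(d), 36.9 kcal/mol at PBE0-D3(BJ)/def2-TZVP, 38.5 kcal/mol at ωB97X-D/6-311+G(d,p) and 39.1 kcal/mol at ωB97M-V/def2-TZVP. The blind forecast of 36.0 kcal/mol for the barrier in free energy (low modes after Grimme, 1 M) above the separated molecules at ωB97M-V/def2-TZVP//B3LYP-D3(BJ)/def2-SVP in the gas phase came out 3.1 kcal/mol too low.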